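I start with what is drawn. The diene is `[CH2:1]=[CH:8][C:6](=[CH2:2])F`, and its fluorine sits on C6. The quinone of the bromo member is `O=C1C=CC(=O)[C:5](Br)=[CH:7]1`. The quinone of the fluoro member is `O=C1C=CC(=O)[C:5](F)=[CH:7]1`. The halogen on C5 is the one change. C5 is a reacting atom: C1-C5 forms there. Its neighbour C7 carries a hydrogen, and C2-C7 forms at C7. I commit to that map: two new bonds, six reacting atoms in a ring, endo in both members. C8-C6 rises to a double bond. C1-C8, C6-C2 and C5-C7 each drop to a single bond. The halogen stands directly on an atom that gains a bond.

What would that change do to the barrier? The forecaster pictured bromine as large. It thought a bromine on C5 would get in the way of C1 and stretch the forming bond. The forecaster argued that fluorine would gain stability once C5 became tetrahedral, and it reasoned that bromine would have no such advantage. The forecaster concluded that the fluoro member would have the lower barrier, and it guessed a definite size for the gap.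

Unless something else is named, an energy here is an electronic energy at ωB97M-V/def2-TZVP on geometries from B3LYP-D3(BJ)/def2-SVP in the gas phase, and a barrier is counted from the separated molecules. The blind forecast that the fluoro member would have the lower barrier does not hold: the barrier in electronic energy above the separated molecules at ωB97M-V/def2-TZVP//B3LYP-D3(BJ)/def2-SVP in the gas phase for the bromo member, 15.4 kcal/mol, is lower than that for the fluoro member, 17.3 kcal/mol. On the size of the gap, the blind forecast of 1.5 kcal/mol for the gap by which the fluoro member would lie below the other, both barriers taken in electronic energy above the separated molecules at ωB97M-V/def2-TZVP//B3LYP-D3(BJ)/def2-SVP in the gas phase, came out 3.4 kcal/mol too large. With fluorine on C5 in place of bromine, the barrier in electronic energy above the separated molecules at ωB97M-V/def2-TZVP//B3LYP-D3(BJ)/def2-SVP in the gas phase of the fluoro member lies 1.9 kcal/mol above that of the bromo member.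

Now each transition state, bond by bond. Bond orders are Wiberg bond orders in the IAO basis, at B3LYP-D3(BJ)/def2-SVP. C5 carries the change. I begin with C1-C5. The two members are about the same in the mean share of their change in bond order that the two forming bonds have made and the share of its change in bond order that C1-C5 has made, all at the transition state. Then comes C2-C7, at the neighbouring carbon. The share of its change in bond order that C2-C7 has made at the transition state of the bromo member, 47%, is larger than that at the transition state of the fluoro member, 40%. Within the bromo member, C2-C7 is further along than C1-C5 at the transition state of the bromo member.

How evenly do the two new bonds grow? The synchronicity at the transition state of the fluoro member, 0.85, is larger than that at the transition state of the bromo member, 0.71. Where on the path do the two saddle points sit? The transition state is early in both members.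

Where does the reaction end? The reaction energy in electronic energy between the separate, relaxed molecules of the two sides at ωB97M-V/def2-TZVP//B3LYP-D3(BJ)/def2-SVP in the gas phase for the bromo member, -45.8 kcal/mol, and that for the fluoro member, -45.9 kcal/mol, are about the same.

One more pair of barriers remains. The barrier in electronic energy above the separated molecules at B3LYP-D3(BJ)/def2-SVP in the gas phase for the fluoro member, 10.4 kcal/mol, is higher than that for the bromo member, 8.8 kcal/mol.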